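`CC(C)/[CH:9]=[S+:4]/[O-:2].FC(F)C[C:6]#[CH:7]`

We start with the two bonds that have to be made, C9-C7 and O2-C6, and we write the step on the board: `CC(C)/[CH:9]=[S+:4]/[O-:2].FC(F)C[C:6]#[CH:7]>>CC(C)[C@H:9]1[S:4][O:2][C:6](CC(F)F)=[CH:7]1`. As for bonds to be broken, the drawing has none: every pair of atoms joined on the left stays joined on the right. What the drawing does show is a change of bond type. C9-S4 drops to a single bond. C7-C6 is a triple bond on the left and a double bond on the right.

Now we read the partners one at a time. In `CC(C)/[CH:9]=[S+:4]/[O-:2]` the carbon C9 carries a hydrogen and an isopropyl group and is doubly bound to S4, which has a formal positive charge. S4 in turn holds O2, which has a formal negative charge. In `[CH:7]#[C:6]CC(F)F` the triple bond joins C6 and C7: C7 is the terminal carbon with its hydrogen, and C6 carries a methylene that leads on to the difluoromethyl end. On the right stands `CC(C)[C@@H:9]1[CH:7]=[C:6](CC(F)F)[O:2][S:4]1`, with a five-membered ring. Going round it we meet C9, S4, O2, C6, C7 and then C9 again. The isopropyl group stays on C9, the fluorinated chain stays on C6, and the formal charges of the left side are gone.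

The step drawn here, read from left to right, is a 1,3-dipolar cycloaddition of a sulfine (a thiocarbonyl oxide) to an alkyne. This sulfine has two forms, and this step starts from the one with the larger group on carbon across from the oxygen; its barrier and reaction energy count from that form alone.

Before we walk along the path, we fix our terms. What follows is electronic energy at B3LYP-D3(BJ)/def2-SVP in the gas phase, with each barrier counted from the complex of the two partners, wherever nothing else is named. By bond order is meant the Wiberg bond order in the IAO basis, by charge the IAO charge.

Our eyes go to C9-C7 and O2-C6, and once 25% of the stretch of the path in which the bonds change lies behind, the electronic energy at B3LYP-D3(BJ)/def2-SVP in the gas phase has come to 14.7 kcal/mol above the complex of the two partners; C9-C7 measures 2.26 Å (bond order 0.23), O2-C6 measures 2.42 Å (0.14).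

Where does the transition state lie? The transition state is reached at 36% of the stretch of the path in which the bonds change. How high is it? The calculation finds a 16.3 kcal/mol barrier at B3LYP-D3(BJ)/def2-SVP in the gas phase, in electronic energy, above the complex of the two partners. Beside it stands a 24.0 kcal/mol barrier at ωB97M-V/def2-TZVP//B3LYP-D3(BJ)/def2-SVP in the gas phase, in electronic energy, above the complex of the two partners.

Do C9-C7 and O2-C6 change together, or one after the other? Along the path O2-C6 lags behind C9-C7. In numbers, C9-C7 reaches half of its change at 43% of the stretch of the path in which the bonds change, and O2-C6 reaches half of its change at 59% of that stretch.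

We return to C9 and C7, and to O2 and C6, and once 51% of the stretch of the path in which the bonds change lies behind, the electronic energy at B3LYP-D3(BJ)/def2-SVP in the gas phase has come to 11.8 kcal/mol above the complex of the two partners; C9-C7 measures 1.91 Å (bond order 0.66), O2-C6 measures 2.16 Å (0.42). The point at 51% of that stretch is not the path's end: its energy stands 71.7 kcal/mol above the minimum at the product end of the path. The step comes with a reaction energy of -59.9 kcal/mol at B3LYP-D3(BJ)/def2-SVP in the gas phase, in electronic energy, between the minima at the two ends of the path. A basis as small as def2-SVP describes oxidised sulfur poorly. On the same geometries the more reliable ωB97M-V/def2-TZVP gives this step a reaction energy of -50.3 kcal/mol.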